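`C/[C:7](=[N:1]\[OH2+:5])[CH:8]1CC1`

Study notes on one step, for later. C7 carries a methyl group and the cyclopropyl ring, attached through its ring carbon C8, and it is double-bonded to N1; N1 carries O5, an oxygen with two hydrogens and the formal positive charge: `C/[C:7](=[N:1]\[OH2+:5])[CH:8]1CC1`. So this is an oxime protonated on oxygen. As drawn, the methyl group and O5 stand on the same side of the double bond, and C8 stands on the side opposite O5. The reaction as drawn is `C/[C:7](=[N:1]\[OH2+:5])[CH:8]1CC1>>C[C:7]#[N+:1][CH:8]1CC1.[OH2:5]`.

Now read the two sides against each other, atom by atom. O5 ends up as neutral `[OH2:5]`, still with its two hydrogens and bonded to nothing else, so N1-O5 breaks. N1 in `C[C:7]#[N+:1][CH:8]1CC1` carries C8 in place of that oxygen, so C8-N1 forms. C7 keeps the methyl group and N1 as its neighbours, so C8-C7 breaks and C7-N1 rises to a triple bond. Counting neighbours helps here: C7 goes from three to two, while N1 stays at two, with C8 in the place of O5. C8 keeps its hydrogen and both ring neighbours and trades C7 for N1. The three-membered ring is the same on both sides as drawn, and the whole ring has moved across as a group. The formal positive charge stands on N1 in the product, a nitrilium ion, and the overall charge is the same on both sides. Two bonds break, one forms, and no hydrogen changes its atom. All of this belongs to a single step, with one saddle point on the path. How high is that saddle point?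

Energies are electronic, at B3LYP-D3(BJ)/def2-SVP; the barrier is counted from the minimum at the reactant end of the path; each number in a solvent rests on single points at the gas-phase geometries and is set against the gas phase; 0.5 kcal/mol or less counts as about the same. For this step the calculation finds a barrier of 2.6 kcal/mol in the gas phase. The conductor-like model raises the barrier by 6.4 kcal/mol in acetonitrile and raises it by 3.6 kcal/mol in toluene. SMD raises the barrier by 3.0 kcal/mol in acetonitrile and raises it by 1.0 kcal/mol in toluene. For acetonitrile SMD leaves the barrier 3.4 kcal/mol below the conductor-like model's, the larger of the two gaps between the models. By charge is meant the IAO charge. The labelled atoms are, as drawn, the oxime carbon C7, the oxime nitrogen N1, the oxygen O5 and the ring carbon C8, and at them C8-N1 forms, C8-C7 and N1-O5 break, and C7-N1 rises to a triple bond. Signs aside, the labelled atoms bear 0.14 e more charge at the transition state than at the reactant end of the path. Take 100 steps computed alike whose labelled atoms bear over 0.10 e more charge, signs aside, at the transition state: acetonitrile in the conductor-like model lowers the barrier in 64 of them, leaves it about the same in 20 and raises it in 16; this step is among the 16 with the higher barrier; in SMD acetonitrile raises this step's barrier.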